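`CC[C@H:8](C(C)C)[C:1](=O)[CH:2]=[N+:4]=[N-:9]`

Next to the carbonyl carbon C1 stands C8, a stereocentre that carries one hydrogen, an ethyl group and an isopropyl group: `CC[C@H:8](C(C)C)[C:1](=O)[CH:2]=[N+:4]=[N-:9]>>CC[C@H:8](C(C)C)[CH:2]=[C:1]=O.[N:4]#[N:9]`. The step drawn here, read from left to right, is a Wolff rearrangement. On the other side of C1 lies C2, which carries one hydrogen and the diazo group, drawn with a positive charge on N4 and a negative charge on N9. The starting molecule is a diazo ketone. Two bonds break and one forms. C2-N4 breaks, and N4 and N9 leave as a molecule of nitrogen, in which N4-N9 is drawn as a triple bond. C8-C1 breaks, and C8, with its groups, is joined to C2 through the new bond C8-C2. C1-C2, drawn single in the diazo ketone, rises to a double bond. The organic product is a ketene: C2 now bears C8, one hydrogen and a double bond to C1, and C1 bears two double bonds, one to C2 and one to oxygen. Neither product carries a formal charge. Gas phase, electronic energies, barriers from the reactant at its lowest located minimum; the geometries come from B3LYP-D3(BJ)/def2-SVP. The barrier of this step: 41.5 kcal/mol at B3LYP/def2-SVP; 41.9 kcal/mol at B3LYP-D3(BJ)/def2-SVP; the move, +0.4 kcal/mol. Eight of ten of the 107 steps of its class computed alike show a move between -0.8 kcal/mol and +0.7 kcal/mol, with a median of 0.0 kcal/mol: this step lies inside that span. A small median move, 0.0 kcal/mol: the allowance is what to mind; take the barrier at B3LYP/def2-SVP of a next step computed alike and add the median of its class; the barrier at B3LYP-D3(BJ)/def2-SVP should lie within 0.8 kcal/mol of that: the sum lay that near in eight of ten or more of the steps counted. This step's own barriers, 41.5 kcal/mol at B3LYP/def2-SVP and 41.9 kcal/mol at B3LYP-D3(BJ)/def2-SVP, differ by 0.4 kcal/mol; adding the median gives 41.5 kcal/mol and leaves 0.4 kcal/mol: within the allowance. The 107 steps counted include this step. With the geometries unchanged, a better level, ωB97M-V/def2-TZVP, gives this step a barrier of 31.7 kcal/mol.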